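The forecaster saw two drawn molecules, the list of bonds that change, and the level and medium of the calculation; no computed energy, length or bond order was at hand. To fix the names, partner A is `N[NH:9]N`, which bears H9 and N9, and partner B is `C[CH2:4][C:8](=O)O`, which bears C4 and C8. The labelled equation is `C[CH2:4][C:8](=O)O.N[NH:9]N>>C[CH3:4].N[N:9](N)[C:8](=O)O`. As drawn, C4 is the methylene carbon of the ethyl group and C8 is the carboxyl carbon next to it. N9 is the middle nitrogen of a chain of three, and it carries H9. In the step C4-C8 breaks and N9-H9 breaks, while C4-H9 forms and C8-N9 forms. The products are `C[CH3:4]` and `N[N:9](N)[C:8](=O)O`. The reacting atoms C4, C8, N9 and H9 make up a ring of four atoms at the transition state.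

The forecaster reasoned that this is an exchange of groups between two sigma bonds through a four-centre arrangement. It expected no intermediate and no build-up of separated charge. In the forecaster's view the orbitals of a carbon-carbon sigma bond would overlap poorly with a nitrogen lone pair and a hydrogen arriving in the same motion. The forecaster thought that the carboxyl group could take up some negative charge on C8 as the carbon-carbon bond stretches. It reasoned that the amino groups on N9 would make that nitrogen a reasonable nucleophile, but it expected neither effect to rescue the four-centre geometry. The barrier was therefore expected to lie above that of ordinary polar steps. For the geometry, the forecaster argued that the saturated carbon-carbon bond should stretch a good deal before H9 could begin to bond to C4. The new carbon-nitrogen bond was expected to be past the midpoint of its formation yet still away from its final length. The forecaster concluded that the transition state would lie centrally between reactants and products.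

The optimised structures come next, beginning with the carbon-carbon bond. The calculation starts from a C4-C8 distance of 1.52 Å at the reactant end of the path, and the saddle point has a C4-C8 distance of 2.08 Å at the transition state. The forecast of 2.15 Å for C4-C8 was 0.07 Å too long, which counts as a hit. The bond from the carboxyl carbon to nitrogen is the other heavy-atom contact of the ring. Here the saddle point shows a C8-N9 distance of 1.70 Å, against a C8-N9 distance of 1.40 Å at the product end of the path. On this length, the blind forecast of 1.95 Å for C8-N9 at the transition state was 0.25 Å too long. The two bonds to H9 complete the ring, with an N9-H9 distance of 1.22 Å and a C4-H9 distance of 1.49 Å.

Distances alone do not say how much of each bond remains. For that question, by bond order is meant the Wiberg bond order in the IAO basis, by charge the IAO charge, at B3LYP-D3(BJ)/def2-SVP. By this count C4-C8 has covered 60% of the way to its product bond order at the transition state, and C8-N9 has covered 57% of the way to its product bond order. For the hydrogen, N9-H9 has covered 46% of the way to its product bond order, and C4-H9 has covered 29% of the way to its product bond order. Across the ring, on average the four forming and breaking bonds stand at 48% of their change in bond order. As to where the saddle point stands along the path, the blind forecast that the transition state would be central holds: the transition state is central.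

What remains is the height of the saddle point. The convention for the energies is this: the level is ωB97M-V/def2-TZVP//B3LYP-D3(BJ)/def2-SVP in the gas phase and the energies are given in electronic energy, unless something else is named; a barrier is counted from the complex of the two partners. The step as a whole has a reaction energy in electronic energy between the minima at the two ends of the path at ωB97M-V/def2-TZVP//B3LYP-D3(BJ)/def2-SVP in the gas phase that comes to -9.5 kcal/mol. The climb to the four-membered ring comes out as a 75.5 kcal/mol barrier in electronic energy above the complex of the two partners at ωB97M-V/def2-TZVP//B3LYP-D3(BJ)/def2-SVP in the gas phase. The blind forecast of 70.0 kcal/mol for the barrier in electronic energy above the complex of the two partners at ωB97M-V/def2-TZVP//B3LYP-D3(BJ)/def2-SVP in the gas phase was 5.5 kcal/mol too low.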